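`[CH:4]#[N+:2][CH2-:1].O=C/[CH:7]=[CH:6]/C(F)(F)F`

A trifluoromethyl group sits on C6 and an aldehyde group on C7, while C1 and C4 carry hydrogen alone, in `[CH:4]#[N+:2][CH2-:1].O=C/[CH:7]=[CH:6]/C(F)(F)F>>O=C[C@H:7]1[CH2:1][N:2]=[CH:4][C@@H:6]1C(F)(F)F`. The step drawn here, read from left to right, is a 1,3-dipolar cycloaddition of a nitrile ylide to an alkene.

What does the nitrile ylide `[CH:4]#[N+:2][CH2-:1]` bring? It is a chain of three atoms: C4, N2 and C1. C4 bears one hydrogen and is joined to N2 by a triple bond. N2 bears the formal positive charge and has no hydrogen. C1 is a methylene end with the formal negative charge, joined to N2 by a single bond.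

And the alkene `O=C/[CH:7]=[CH:6]/C(F)(F)F`? C6 and C7 are joined by a double bond, and each bears one hydrogen. The trifluoromethyl and aldehyde groups stand trans across that double bond as drawn. Neither group holds a reacting atom: the three fluorine atoms and the aldehyde oxygen stay where they are.

Which bonds change? Two bonds form. C4-C6 forms between the terminal carbon of the ylide and the alkene carbon with the trifluoromethyl group. C1-C7 forms between the methylene end and the alkene carbon with the aldehyde group. C6-C7 drops to a single bond.

What is new in the product? `O=C[C@H:7]1[CH2:1][N:2]=[CH:4][C@@H:6]1C(F)(F)F` has a five-membered ring of one nitrogen and four carbons, and the formal charges are gone. N2 now bears a double bond to C4, and C1 is a ring methylene. C6 and C7 each bear one hydrogen and their group, and each is drawn as a stereocentre.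

Gas phase, electronic energies, barriers from the complex of the two partners; the geometries come from B3LYP-D3(BJ)/def2-SVP. The two molecules first bind to a complex that lies 4.4 kcal/mol below them at M06-2X/def2-TZVP; the saddle point lies above that complex and 4.0 kcal/mol below the separated molecules: hence the barriers here count from the complex.

At M06-2X/def2-TZVP this step's barrier is 0.4 kcal/mol, at ωB97M-V/def2-TZVP 0.5 kcal/mol: a move by +0.1 kcal/mol. Of its class 193 steps are computed alike: for them that move has a median of 0.0 kcal/mol, and eight of ten lie between -0.3 kcal/mol and +0.5 kcal/mol: this step lies inside that span. The class's median move, 0.0 kcal/mol, is small: what counts on a next step of this class computed alike is the allowance: the barrier at M06-2X/def2-TZVP with the median added came within 0.5 kcal/mol of the barrier at ωB97M-V/def2-TZVP in eight of ten or more of these steps. This step's own sum, 0.4 kcal/mol, misses its barrier at ωB97M-V/def2-TZVP by 0.1 kcal/mol: within the allowance; with nothing added the two barriers lie 0.1 kcal/mol apart; this step is one of the 193 steps counted.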